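Two bonds have to be made in `C[N-:6][N+:1]#[C:5]C(F)(F)F.CO[C:8]#[C:7]C>>CO[c:8]1[c:5](C(F)(F)F)[n:1][n:6](C)[c:7]1C`, C5-C8 and N6-C7, and every bond that joins the reacting atoms at the start stays in place with a change of order. The step drawn here, read from left to right, is a 1,3-dipolar cycloaddition of a nitrile imine to an alkyne. The nitrile imine `C[N-:6][N+:1]#[C:5]C(F)(F)F` offers three reacting atoms in a row, N6, N1 and C5. As drawn, N6 carries the negative formal charge and N1 the positive one; N6 and N1 are joined by a single bond, and N1 and C5 by a triple bond. The two ends of this chain are N6 and C5, and each of them bears one group: a methyl group stands on N6 and a trifluoromethyl group on C5. The central atom N1 bears no group. The alkyne `CO[C:8]#[C:7]C` offers two reacting atoms, C8 and C7, joined by a triple bond. Its two ends differ: C8 bears a methoxy group, attached through oxygen, and C7 bears a methyl group. None of the five reacting atoms carries hydrogen.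

The two partners can be paired in two ways, and the step drawn here takes one of them: C5 bonds to C8, and N6 bonds to C7. N1 receives no new bond. The product `CO[c:8]1[c:5](C(F)(F)F)[n:1][n:6](C)[c:7]1C` is a neutral pyrazole, a five-membered ring that runs through C8, C5, N1, N6 and C7 and holds its two nitrogen atoms side by side. Each group stays on its atom. The trifluoromethyl group on C5 and the methoxy group on C8 therefore stand on neighbouring ring atoms, and the methyl groups on N6 and C7 stand on neighbouring ring atoms as well. C5-N1, drawn triple in the nitrile imine, and C8-C7, drawn triple in the alkyne, both become bonds of the ring. N1-N6 also belongs to that ring, and its change of order lies in the computed bond orders.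

At the saddle point of this step the reacting atoms form a ring of five atoms. The path was followed from this saddle point down to both ends, and C5-C8 and N6-C7 are the two forming bonds whose progress is measured along it. Energies are electronic, at B3LYP-D3(BJ)/def2-SVP in the gas phase, counted from the complex of the two partners; how far a bond has come means the share made of its change in Wiberg bond order between the path's two ends. 12.3 kcal/mol is the barrier, -112.6 kcal/mol the reaction energy. The saddle point has C5-C8 at 2.27 Å (bond order 0.22) and N6-C7 at 2.61 Å (bond order 0.14). There the two forming bonds have come 14% of their way on the mean; in its class, 149 steps computed alike, the median is 15% and eight of ten lie between 13% and 17%: this step lies at the lower edge of that span, within a point of its end. Of these steps the half with a reaction energy of -107.9 kcal/mol or under has its saddle points at a median of 14%, the other half at 16%: 2 points apart, the more downhill half the less far along, but step by step the tie is weak (a correlation of +0.44 between reaction energy and progress; under +0.50): in this class the two halves do not part clearly; this step is of the more downhill half. Its class beside two others computed alike, in the order of their median reaction energies; each gives that median and the median of how far the bonds have come at the saddle points: this step's class, 149 steps: -107.9 kcal/mol, 15%; a [2+2] cycloaddition of a ketene with a carbonyl compound to a beta-lactone, 342 steps: -30.7 kcal/mol, 34%; a loss of dinitrogen from a 2,5-disubstituted tetrazole to a nitrile imine, 74 steps: +20.4 kcal/mol, 68%. In this step's class the bonds have come within 2 points of the class's median in eight of ten or more of the steps: so much to allow for on a next step of the class.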